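For the step `CC(C)[C:6]1([C:2](=O)[N:7]=[N+:3]=[N-:8])CC1>>CC(C)[C:6]1([N:7]=[C:2]=O)CC1.[N:3]#[N:8]`, what is each molecule, and which bonds between the labelled atoms are new and which are gone?

C6 is a carbon of a three-membered ring; it bears an isopropyl group and the carbonyl carbon C2, and C2 bears the azide chain N7, N3, N8. The left side holds one molecule, the acyl azide `CC(C)C1(C(=O)N=[N+]=[N-])CC1`. The right side holds two molecules, the isocyanate `CC(C)C1(N=C=O)CC1` and dinitrogen `N#N`. As drawn, from left to right, this step is a Curtius rearrangement.

As drawn, one bond forms and two break. The new bond is C6-N7. The bonds that are gone are C6-C2 and N7-N3. All four bonds of C6 go to carbon on the left; on the right, three go to carbon and one goes to nitrogen. C2-N7 rises to a double bond, and C2 is the central carbon of the isocyanate, between N7 and its oxygen. N3 and N8 make up dinitrogen, while N7 is the nitrogen of the isocyanate. N3-N8, drawn as a double bond in the azide chain, is the triple bond of dinitrogen. The azide chain carries a formal plus charge on N3 and a formal minus charge on N8, and neither product carries a formal charge.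

The geometries, the harmonic frequencies and the energies all come from one level, B3LYP-D3(BJ)/def2-SVP in the gas phase; throughout this class one molecule becomes two; each reaction energy is the difference between the separate, relaxed molecules of the two sides: what the product side has, less what the reactant side has; 298.15 K, every species an ideal gas at 1 atm. This step's reaction energy is -42.6 kcal/mol in electronic energy and -56.1 kcal/mol in free energy: a correction of -13.5 kcal/mol. The entropy term alone comes to -11.6 kcal/mol: two molecules move and turn freely where one did, and what was vibration is now free motion; zero-point energy and thermal enthalpy make up the other -1.9 kcal/mol of the correction. Over 8,144 computed steps of every class in which one molecule becomes two (up to 24 non-hydrogen atoms), the corrections have their median at -15.1 kcal/mol; -17.1 kcal/mol to -13.3 kcal/mol holds four in five; a step of an unknown class can go by this: take 15.1 kcal/mol off its electronic reaction energy, give or take 2.0 kcal/mol. That margin comes from the steps counted, most of which lose a small molecule, and does not hold for every class: many steps that split a molecule take off about 18 kcal/mol. In this class by itself 224 steps are counted: a median correction of -12.7 kcal/mol, with four in five from -13.3 kcal/mol to -12.0 kcal/mol; this step lies under that range. To estimate the reaction energy in free energy of a further step of this class, take 12.7 kcal/mol off its electronic reaction energy and allow 0.7 kcal/mol, as far as that range reaches from the median; the two margins come from how far the corrections scatter; the error of the level itself is in neither. On this step the coarser rule gives -57.7 kcal/mol against -56.1 kcal/mol computed: 1.6 kcal/mol apart, inside the coarser rule's margin of 2.0 kcal/mol. By the class's median, -42.6 kcal/mol less 12.7 kcal/mol, the estimate for this step is -55.3 kcal/mol: a gap of 0.8 kcal/mol to the computed -56.1 kcal/mol, outside the class's margin of 0.7 kcal/mol; the nearer estimate is the class's. With the geometries unchanged, a better level, ωB97M-V/def2-TZVP, gives this step an electronic reaction energy of -51.8 kcal/mol.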